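`O=[C:7]=[CH:3]Br.Fc1ccc([CH:9]=[O:6])cc1`

Two bonds have to be made, C3-C9 and C7-O6, and no bond breaks. C3-C7 drops to a single bond, and C9-O6 drops to a single bond. The reactants are the ketene `O=[C:7]=[CH:3]Br`, which carries bromine on C3, and the aldehyde `Fc1ccc([CH:9]=[O:6])cc1`, whose fluorophenyl ring stands on C9. The product `O=[C:7]1[C@@H:3](Br)[C@@H:9](c2ccc(F)cc2)[O:6]1` holds a four-membered lactone ring. The saddle point between these two sides and the minima on both sides were optimised at B3LYP-D3(BJ)/def2-SVP, and every other level named below is a single point on those structures. How high is the barrier of this step? How far does that number differ from one level to the next, and what becomes of the reaction energy? Energies are given in electronic energy at B3LYP-D3(BJ)/def2-SVP in the gas phase, unless something else is named, and a barrier is counted from the separated molecules. The geometry's own level comes first, where the calculation arrives at a barrier of 13.9 kcal/mol in electronic energy above the separated molecules at B3LYP-D3(BJ)/def2-SVP in the gas phase. The two sides of the step are separated by a reaction energy of -30.5 kcal/mol in electronic energy between the separate, relaxed molecules of the two sides at B3LYP-D3(BJ)/def2-SVP in the gas phase. The next question concerns a change of basis set within one functional name. This single point returns a barrier of 16.7 kcal/mol in electronic energy above the separated molecules at B3LYP-D3(BJ)/def2-TZVP//B3LYP-D3(BJ)/def2-SVP in the gas phase. Expressed as a shift, in electronic energy in the gas phase, the change from B3LYP-D3(BJ)/def2-SVP to B3LYP-D3(BJ)/def2-TZVP//B3LYP-D3(BJ)/def2-SVP raises the barrier, counted from the separated molecules, by 2.7 kcal/mol. The same single point yields a reaction energy of -25.3 kcal/mol in electronic energy between the separate, relaxed molecules of the two sides at B3LYP-D3(BJ)/def2-TZVP//B3LYP-D3(BJ)/def2-SVP in the gas phase. Another single point comes next, with a basis set from a different family. Here the barrier entry is a barrier of 18.3 kcal/mol in electronic energy above the separated molecules at B3LYP/6-31G(d)//B3LYP-D3(BJ)/def2-SVP in the gas phase. As a shift, in electronic energy in the gas phase, the change from B3LYP-D3(BJ)/def2-SVP to B3LYP/6-31G(d)//B3LYP-D3(BJ)/def2-SVP raises the barrier, counted from the separated molecules, by 4.3 kcal/mol. For the two sides, the computed value is a reaction energy of -25.2 kcal/mol in electronic energy between the separate, relaxed molecules of the two sides at B3LYP/6-31G(d)//B3LYP-D3(BJ)/def2-SVP in the gas phase. The remaining two levels share one basis set, each with a functional of its own. The first of them, ωB97M-V/def2-TZVP, places the saddle point at a barrier of 20.1 kcal/mol in electronic energy above the separated molecules at ωB97M-V/def2-TZVP//B3LYP-D3(BJ)/def2-SVP in the gas phase. Against the geometry's own level, in electronic energy in the gas phase, the change from B3LYP-D3(BJ)/def2-SVP to ωB97M-V/def2-TZVP//B3LYP-D3(BJ)/def2-SVP raises the barrier, counted from the separated molecules, by 6.1 kcal/mol. The step as a whole then comes to a reaction energy of -32.2 kcal/mol in electronic energy between the separate, relaxed molecules of the two sides at ωB97M-V/def2-TZVP//B3LYP-D3(BJ)/def2-SVP in the gas phase. The second, ωB97X-D/def2-TZVP, places the saddle point at a barrier of 21.4 kcal/mol in electronic energy above the separated molecules at ωB97X-D/def2-TZVP//B3LYP-D3(BJ)/def2-SVP in the gas phase. Between the two sides it has a reaction energy of -30.5 kcal/mol in electronic energy between the separate, relaxed molecules of the two sides at ωB97X-D/def2-TZVP//B3LYP-D3(BJ)/def2-SVP in the gas phase. For the barrier of this last single point, in electronic energy in the gas phase, the change from B3LYP-D3(BJ)/def2-SVP to ωB97X-D/def2-TZVP//B3LYP-D3(BJ)/def2-SVP raises the barrier, counted from the separated molecules, by 7.5 kcal/mol.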